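A: Begin with what the forecaster could see. It had the two drawn structures, the list of bonds that change, the level and the medium. It had no energy, no length and no bond order from the calculation.

B: Then let us read the structures ourselves. What is the reactant?

A: An open chain, `C/[C:4](N)=[C:5](\O)[N:2]=[CH2:8]`. C4 carries a methyl group and an amino group, C5 carries a hydroxy group, N2 links C5 to the methylene end C8. The product is `C[C:4]1(N)[CH2:8][N:2]=[C:5]1O`, a ring of four atoms.

B: Which bonds must change?

A: C4-C8 forms, and nothing breaks. In the drawing C5-C4 drops to a single bond, C5-N2 rises to a double bond, and C8-N2 drops to a single bond. The double bonds move over while the two ends of the chain join.

B: How did the forecaster get from there to a barrier?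

A: The forecaster reasoned that the two ends would have to twist out of conjugation before the new bond could pay anything back. It thought that the small ring of the product would be costly. It expected the hydroxy and amino groups to push electron density toward C4 (probably a mistake for the amino group, which sits on C4 and pushes toward C5), and it expected C8 to be the electrophilic end. That polarity should take something off the barrier of a plain hydrocarbon chain, the forecaster argued.

B: And the look of the transition state?

A: The forecaster assumed that the closure would cost energy overall. It concluded that the transition state should therefore be late, with the new bond already fairly short and the ends pyramidalised.

B: Now the calculation. What does the saddle point look like?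

A: The reacting atoms form a ring of four atoms there, and the vibrational analysis has a single imaginary frequency of 502i cm-1. The optimised structure shows C4-C8 at 2.24 Å at the transition state. On this distance, the forecast of 2.15 Å for C4-C8 is 0.09 Å shorter than the calculated value and counts as a hit.

B: Where does that bond end up?

A: The closed ring has C4-C8 at 1.57 Å at the product end of the path.

B: How far have the bonds come at the saddle point? State the convention before you answer.

A: Here by bond order is meant the Wiberg bond order in the IAO basis, by charge the IAO charge, at B3LYP-D3(BJ)/def2-SVP. The analysis yields a bond order of 0.51 for C4-C8 at the transition state and a bond order of 1.17 for C5-C4. The two bonds to nitrogen show a bond order of 1.52 for C5-N2 and a bond order of 1.31 for C8-N2.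

B: As a share of the whole change?

A: C4-C8 has made 48% of its change in bond order. Along the path the bonds change in one stage. As for the place of the saddle point on the path, the blind forecast that the transition state would be late does not hold: the saddle point is central.

B: Then the energies. From where are they counted?

A: A word on convention: what follows is electronic energy at ωB97M-V/def2-TZVP on geometries from B3LYP-D3(BJ)/def2-SVP in the gas phase wherever nothing else is named, with each barrier counted from the minimum at the reactant end of the path. The two minima are linked by a reaction energy of -8.9 kcal/mol in electronic energy between the minima at the two ends of the path at ωB97M-V/def2-TZVP//B3LYP-D3(BJ)/def2-SVP in the gas phase. At this level and between these minima, the forecaster's assumption that the closure would cost energy overall does not hold.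

B: And how high is the climb?

A: The calculation finds a barrier of 38.2 kcal/mol in electronic energy above the minimum at the reactant end of the path at ωB97M-V/def2-TZVP//B3LYP-D3(BJ)/def2-SVP in the gas phase. The blind forecast of 34.0 kcal/mol for the barrier in electronic energy above the minimum at the reactant end of the path at ωB97M-V/def2-TZVP//B3LYP-D3(BJ)/def2-SVP in the gas phase lies 4.2 kcal/mol under the calculated value.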